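Let us start with what is drawn on the board. The diene `Cl[C:9]1=[CH:1][CH:6]=[CH:4]C1` is a five-membered carbocycle, and its four reacting carbons run C9, C1, C6, C4. C9 carries the chlorine; C4 carries only a hydrogen, and a methylene group links the two ends. The partner is the aldehyde `[O:8]=[CH:3]C(F)(F)F`, where the trifluoromethyl group sits directly on the carbonyl carbon C3, next to O8. Two bonds form, C9-C3 and C4-O8. C1-C6 rises to a double bond, while C9-C1, C6-C4 and C3-O8 drop to single bonds, and the product `FC(F)(F)[C@H]1O[C@@H]2C=C[C@@]1(Cl)C2` is a bicycle with an oxygen bridge. At the exo transition state the reacting atoms make a ring of six.

How high would we put the climb from the drawing alone? The forecaster reasoned that the diene, tied into its ring, should pay nothing to reach a reactive shape. It thought that the carbonyl pi bond would be costly to disturb, but that the trifluoromethyl group should ease the cost. For the reaction energy, the forecaster argued that two pi bonds would be traded for two sigma bonds. It expected a smaller release than in an all-carbon case, since a carbonyl pi bond would be given up and the bicyclic frame should take back part of the gain.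

Now we need a convention: barriers are counted from the separated molecules; unless something else is named they are given in electronic energy, in the gas phase, at ωB97M-V/def2-TZVP//B3LYP-D3(BJ)/def2-SVP. For the saddle point we then write down a barrier of 16.5 kcal/mol in electronic energy above the separated molecules at ωB97M-V/def2-TZVP//B3LYP-D3(BJ)/def2-SVP in the gas phase. On the height of the climb, the blind forecast of 18.0 kcal/mol for the barrier in electronic energy above the separated molecules at ωB97M-V/def2-TZVP//B3LYP-D3(BJ)/def2-SVP in the gas phase came out 1.5 kcal/mol too high, which counts as a hit. The blind forecast of -18.0 kcal/mol for the reaction energy in electronic energy between the separate, relaxed molecules of the two sides at ωB97M-V/def2-TZVP//B3LYP-D3(BJ)/def2-SVP in the gas phase came out 0.3 kcal/mol too high, which counts as a hit.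

That same saddle point carries other numbers, so we walk through the kinds of energy. As a start, going from electronic energy to electronic energy with zero-point energy at B3LYP-D3(BJ)/def2-SVP in the gas phase raises the barrier, counted from the separated molecules, by 2.0 kcal/mol. The enthalpy version is a barrier of 17.5 kcal/mol in enthalpy above the separated molecules at ωB97M-V/def2-TZVP//B3LYP-D3(BJ)/def2-SVP in the gas phase. With the harmonic free energy we get a barrier of 32.4 kcal/mol in free energy (harmonic, 1 atm) above the separated molecules at ωB97M-V/def2-TZVP//B3LYP-D3(BJ)/def2-SVP in the gas phase. Treating the low modes differently leaves us with a barrier of 32.7 kcal/mol in free energy (low modes after Grimme, 1 atm) above the separated molecules at ωB97M-V/def2-TZVP//B3LYP-D3(BJ)/def2-SVP in the gas phase. The standard state of a free energy for dissolved species is a fixed concentration of one mole per litre for each species, in place of a fixed gas pressure. Quoted that way, the calculation has a barrier of 30.5 kcal/mol in free energy (harmonic, 1 M) above the separated molecules at ωB97M-V/def2-TZVP//B3LYP-D3(BJ)/def2-SVP in the gas phase.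

Last, we keep the geometries and change the level: on the geometries optimised at B3LYP-D3(BJ)/def2-SVP, the saddle point's and those of the minima on both sides, the barrier in electronic energy above the separated molecules in the gas phase comes to 11.1 kcal/mol at B3LYP-D3(BJ)/def2-SVP, 10.4 kcal/mol at B3LYP-D3(BJ)/6-31G(d), 15.1 kcal/mol at ωB97X-D/def2-SVP, 20.2 kcal/mol at ωB97X-D/def2-TZVP and 16.5 kcal/mol at ωB97M-V/def2-TZVP.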